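Bonds to make and break in `[CH2:8]=[CH2:5].C[C:2](=[O:1])[O:7][OH:3]>>[CH2:8]1[CH2:5][O:3]1.C[C:2]([OH:1])=[O:7]`: C8-O3, C5-O3 and H3-O1 form; O3-H3 and O3-O7 break. As drawn, from left to right, this step is an epoxidation of an alkene by a peracid (the Prilezhaev reaction).

Notes on the partners. The alkene is ethylene, `[CH2:8]=[CH2:5]`: two methylene ends, C8 and C5, joined by a double bond, with two hydrogens on each carbon and no other group on either. The peracid is peracetic acid, `C[C:2](=[O:1])[O:7][OH:3]`. Reading along its chain: a methyl group sits on the carbonyl carbon C2; O1 is the carbonyl oxygen, double-bonded to C2; O7 is singly bonded to C2 and also to O3; and O3 carries H3. O3-O7 is therefore the peroxide link, the bond between the two oxygens of the chain.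

O7 and H3 leave O3, and C8 and C5 join it. H3 goes across to O1, the carbonyl oxygen of the same molecule. Three bonds change order with no bond made or broken between their atoms. C8-C5 drops to a single bond. On the acid side, C2-O1 drops to a single bond, and O7-C2 rises to a double bond. The methyl group on C2 appears in none of these changes.

New in the products: a three-membered ring of C8, C5 and O3, the oxirane `[CH2:8]1[CH2:5][O:3]1`, each carbon keeping its two hydrogens; and acetic acid, `C[C:2](=[O:7])[OH:1]`, where O1 now bears the former H3 and O7 is the carbonyl oxygen on C2.

Both barriers are electronic energies in the gas phase, counted from the separated molecules, on geometries from B3LYP-D3(BJ)/def2-SVP. The barrier of this step: 18.9 kcal/mol at B3LYP/def2-SVP; 16.0 kcal/mol at B3LYP-D3(BJ)/def2-SVP; the move, -2.9 kcal/mol. The 149 steps of its class computed alike show -4.3 kcal/mol in the median for that change, eight of ten between -5.4 kcal/mol and -3.5 kcal/mol: this step lies over the upper end of that span. A next step of this class computed alike: its barrier at B3LYP/def2-SVP plus the class's median, give or take 1.1 kcal/mol, is what to expect at B3LYP-D3(BJ)/def2-SVP: it held in eight of ten or more of these steps. Held against this step: the sum, 14.6 kcal/mol, lies 1.4 kcal/mol from the barrier at B3LYP-D3(BJ)/def2-SVP, 16.0 kcal/mol: outside the allowance.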